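The bond to be made in `CC(C)(C)c1c[n:9][c:4]([N:3]=[N+:2]=[N-:6])s1>>CC(C)(C)c1c[n:9]2[c:4](s1)[n:3][n:2][n:6]2` is N9-N6, and the drawing shows none broken. As drawn, from left to right, this step is an azide-tetrazole ring closure. The chain of N3, N2 and N6 hangs on C4, and C4 is bonded to the ring atom N9, so the end atom N6 can reach N9 and a ring closes. The reactant carries a positive formal charge on N2 and a negative one on N6, and the product is drawn with no formal charges. Read as one Kekulé drawing on each side, C4-N3 rises to a double bond, and N9-C4 and N3-N2 drop to single bonds. The drawn product has a new five-membered ring of four nitrogens and one carbon.

How high is the saddle point on this path? Does its height depend on the kind of energy quoted, and from which minimum is it counted? Where does the step end relative to its start?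

Throughout, energies are given in electronic energy at ωB97M-V/def2-TZVP//B3LYP-D3(BJ)/def2-SVP in the gas phase, unless something else is named, and a barrier is counted from the reactant at its lowest located minimum. On that footing the calculation gives the step a barrier of 21.6 kcal/mol in electronic energy above the reactant at its lowest located minimum at ωB97M-V/def2-TZVP//B3LYP-D3(BJ)/def2-SVP in the gas phase. The zero-point term comes next, and the step has a barrier of 21.1 kcal/mol in electronic energy with zero-point energy above the reactant at its lowest located minimum at ωB97M-V/def2-TZVP//B3LYP-D3(BJ)/def2-SVP in the gas phase. Thermal terms then give a barrier of 20.5 kcal/mol in enthalpy above the reactant at its lowest located minimum at ωB97M-V/def2-TZVP//B3LYP-D3(BJ)/def2-SVP in the gas phase. Going from electronic energy to enthalpy at B3LYP-D3(BJ)/def2-SVP in the gas phase lowers the barrier, counted from the reactant at its lowest located minimum, by 1.1 kcal/mol. The entropy term then leads to a barrier of 22.1 kcal/mol in free energy (harmonic, 1 atm) above the reactant at its lowest located minimum at ωB97M-V/def2-TZVP//B3LYP-D3(BJ)/def2-SVP in the gas phase. Going from electronic energy to free energy (harmonic, 1 atm) at B3LYP-D3(BJ)/def2-SVP in the gas phase moves the barrier, counted from the reactant at its lowest located minimum, by 0.5 kcal/mol, which counts as about the same.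

The treatment of low modes after Grimme gives each vibration an entropy between that of a harmonic oscillator and that of a free rotor, closer to the rotor the softer the vibration, and it leaves zero-point energy and enthalpy harmonic. With this treatment the step has a barrier of 21.8 kcal/mol in free energy (low modes after Grimme, 1 atm) above the reactant at its lowest located minimum at ωB97M-V/def2-TZVP//B3LYP-D3(BJ)/def2-SVP in the gas phase. The other standard state gives a barrier of 22.1 kcal/mol in free energy (harmonic, 1 M) above the reactant at its lowest located minimum at ωB97M-V/def2-TZVP//B3LYP-D3(BJ)/def2-SVP in the gas phase and a barrier of 21.8 kcal/mol in free energy (low modes after Grimme, 1 M) above the reactant at its lowest located minimum at ωB97M-V/def2-TZVP//B3LYP-D3(BJ)/def2-SVP in the gas phase.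

From where is the count made? Only one molecule takes part in this step, so the question concerns its minima alone. The minimum at the reactant end of the path is a starting point of its own, and the count from it comes to a barrier of 21.6 kcal/mol in electronic energy above the minimum at the reactant end of the path at ωB97M-V/def2-TZVP//B3LYP-D3(BJ)/def2-SVP in the gas phase.

Where does the path lead? The step has a -2.2 kcal/mol reaction energy in electronic energy between the minima at the two ends of the path at ωB97M-V/def2-TZVP//B3LYP-D3(BJ)/def2-SVP in the gas phase. The path shows a 4.8 kcal/mol reaction energy in electronic energy between the minima at the two ends of the path at B3LYP-D3(BJ)/def2-SVP in the gas phase.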